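The forecaster in this case could see the two molecules, the bonds that change, the level and the medium, and it could see no number of the calculation: no energy, no distance, no charge. The step as drawn is `[N-:9]=[N+:6]=[O:8].CO[C:4](C)=[CH2:3]>>CO[C@@:4]1(C)[O:8][N:6]=[N:9][CH2:3]1`. As drawn, from left to right, this step is a 1,3-dipolar cycloaddition of nitrous oxide to an alkene. Partner A is `[N-:9]=[N+:6]=[O:8]`, which bears N6, O8 and N9, and partner B is `[CH2:3]=[C:4](C)OC`, which bears C3 and C4.

The drawing fixes what has to happen. O8 and N9 are the two ends of the dipole, with N6 between them, and C4 and C3 are the two carbons of the double bond. C4 bears the methoxy group and a methyl group, while C3 is a methylene end. O8-C4 forms and N9-C3 forms, and a ring of five atoms closes through O8, N6, N9, C3 and C4.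

From these structures the forecaster reasoned that the dipole would be a poor one. The forecaster thought that its bonds would be strong and that bending it toward a bonding geometry would cost a great deal. The forecaster reasoned that polarisation of the double bond should ease the barrier and that the inertness of the dipole should work against that. The methoxy group on C4 was thought to polarise the double bond, with C3 as the nucleophilic carbon and C4 as the electrophilic one. In the forecaster's view N9 would be the electrophilic end of the dipole, and O8 would carry negative character. The forecaster inferred from this matching that N9-C3 should lead and that O8-C4 should lag, with positive character on C4 that the methoxy group would stabilise. The forecaster expected the distance at N9-C3 to stand clearly below that at O8-C4. The forecaster judged that the leading bond would be only partly formed and the dipole strongly bent. It concluded that the transition state would be central, neither clearly early nor clearly late. The forecaster guessed one value for the barrier above the complex and one value for each forming bond.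

The calculation now takes over, and the energies come ahead of the geometry. Unless something else is named, barriers are counted from the complex of the two partners and given in electronic energy, in the gas phase, at M06-2X/def2-TZVP//B3LYP-D3(BJ)/def2-SVP. From the separated molecules the figure is a 22.3 kcal/mol barrier in electronic energy above the separated molecules at B3LYP-D3(BJ)/def2-SVP in the gas phase. The climb from the complex comes to a 33.9 kcal/mol barrier in electronic energy above the complex of the two partners at M06-2X/def2-TZVP//B3LYP-D3(BJ)/def2-SVP in the gas phase. The blind forecast of 27.0 kcal/mol for the barrier in electronic energy above the complex of the two partners at M06-2X/def2-TZVP//B3LYP-D3(BJ)/def2-SVP in the gas phase was 6.9 kcal/mol too low. Between the two ends of the step stands a reaction energy that comes to -8.8 kcal/mol in electronic energy between the minima at the two ends of the path at M06-2X/def2-TZVP//B3LYP-D3(BJ)/def2-SVP in the gas phase.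

Taken apart at the saddle point, the structure shows that the electronic distortion energy of partner A at B3LYP-D3(BJ)/def2-SVP in the gas phase, 36.2 kcal/mol, is larger than that of partner B, 9.1 kcal/mol. Against this stands an electronic interaction energy of -22.9 kcal/mol between the two distorted partners at the transition state at B3LYP-D3(BJ)/def2-SVP in the gas phase. The frontier orbitals add that the gap from the HOMO of partner A to the LUMO of partner B at B3LYP-D3(BJ)/def2-SVP, 10.4 eV, is larger than the gap from the HOMO of partner B to the LUMO of partner A at B3LYP-D3(BJ)/def2-SVP, 5.6 eV.

The saddle point itself carries a single imaginary frequency of 444i cm-1, and in that mode N9-C3 makes up 71% of the stretching of the two forming bonds in the imaginary mode. Turning to its geometry, the optimised structure has an O8-C4 distance of 2.25 Å at the transition state. The forecast of 2.40 Å for O8-C4 was 0.15 Å too long, which counts as a hit. The partner bond shows an N9-C3 distance of 1.97 Å. The forecast of 2.05 Å for N9-C3 was 0.08 Å too long, which counts as a hit. In the closed ring the calculation has an O8-C4 distance of 1.44 Å at the product end of the path and an N9-C3 distance of 1.46 Å.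

The remaining question is how far the bonds have come at the saddle point. Charges are IAO charges and bond orders are Wiberg bond orders in the IAO basis, at B3LYP-D3(BJ)/def2-SVP. Between the partners, partner B has given up 0.26 e of charge at the transition state, and partner A has taken up 0.26 e of charge at the transition state. The forming bonds stand at a bond order of 0.22 for O8-C4 at the transition state and a bond order of 0.48 for N9-C3. Along the path the bonds change in one stage, and along the path N9-C3 changes before O8-C4. The structure as a whole has a synchronicity of 0.68 at the transition state. O8-C4 stands at 25% of its change in bond order at the transition state, and N9-C3 stands at 48% of its change in bond order. On average the two forming bonds stand at 36% of their change in bond order. The blind forecast that the transition state would be central does not hold: this is an early transition state.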